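A: In `O=[C:6]1[CH:1]=[CH:8][C@@H:5]1C1CCC1>>O=[C:6]=[CH:1]/[CH:8]=[CH:5]/C1CCC1` the bond C6-C5 has to break, and no two atoms become newly bonded. In the same step, C6-C1 and C8-C5 each rise to a double bond and C1-C8 drops to a single bond.

B: As drawn, from left to right, this step is an electrocyclic ring opening of a cyclobutenone to a vinylketene.

B: What sits on the reacting atoms?

A: C5 carries a hydrogen and the cyclobutyl group, C6 carries the carbonyl oxygen, and C1 and C8 carry one hydrogen each.

B: Then the open questions are these. How far has C6-C5 stretched at the saddle point, how far have the other three bonds moved there, and does charge gather at either end of the breaking bond?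

A: Charges are IAO charges and bond orders are Wiberg bond orders in the IAO basis, at B3LYP-D3(BJ)/def2-SVP. The optimised reactant has C6-C5 at 1.57 Å at the reactant end of the path, and the saddle point has C6-C5 at 2.08 Å at the transition state.

B: And in terms of bond order?

A: The saddle point has C6-C5 with a bond order of 0.45, and C6-C5 has covered 55% of the way to its product bond order.

B: What of the three neighbouring bonds?

A: The same structure has C6-C1 with a bond order of 1.32, C8-C5 with a bond order of 1.31 and C1-C8 with a bond order of 1.46.

B: Does either end of the breaking bond take up charge?

A: The calculation puts a charge of 0.38 e on C6 at the reactant end of the path, then a charge of 0.38 e on C6 at the transition state. On the other end it has a charge of -0.16 e on C5 at the reactant end of the path, then a charge of -0.21 e on C5 at the transition state.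

B: Where does the saddle point lie between the two ends, and how do the bonds move along the path?

A: The saddle point is central, and along the path the bonds change in one stage.

B: How high is the pass?

A: Here the level is ωB97M-V/def2-TZVP//B3LYP-D3(BJ)/def2-SVP in the gas phase, energies are told in electronic energy and a barrier is measured from the minimum at the reactant end of the path, save where something else is named. The calculation gives a barrier of 27.4 kcal/mol above the minimum at the reactant end of the path, in electronic energy at ωB97M-V/def2-TZVP//B3LYP-D3(BJ)/def2-SVP in the gas phase.

B: And where does the step end?

A: It ends with a -2.6 kcal/mol reaction energy between the minima at the two ends of the path, in electronic energy at ωB97M-V/def2-TZVP//B3LYP-D3(BJ)/def2-SVP in the gas phase.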